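One bond has to be made and two broken in `O=[N+]([O-])c1cccc([C@H:5]2[CH:1]=[CH:4][CH2:3][CH:6]=[CH:2]2)c1>>O=[N+]([O-])c1cccc(-[c:5]2[cH:1][cH:4][cH:3][cH:6][cH:2]2)c1.[H][H]`: H5-H3 forms, and H5-C5 and C3-H3 break. The step drawn here, read from left to right, is a loss of dihydrogen from a cyclohexa-1,4-diene to an arene. The reactant holds two six-membered carbon rings joined by a single bond. One is a benzene ring with a nitro group, placed meta to that joining bond. The other is the diene ring. Its two double bonds are C1-C4 and C6-C2. Between them stand the two saturated carbons, C5 and C3: C5 is joined to C1 and C2, and C3 to C4 and C6. C5 bears H5 and the nitrophenyl ring. C3 is a methylene carbon and bears H3 and one further hydrogen, which carries no label. The two hydrogens that leave stand on carbons with no bond to each other, and two ring atoms lie between those carbons on either way round. In the product the diene ring has become a second benzene ring: C5-C1, C5-C2, C4-C3 and C3-C6 gain double-bond character, and C1-C4 and C6-C2 give up their double bonds to that new ring. C5 now bears the nitrophenyl ring as its one substituent, C3 bears one hydrogen, and H5 and H3 leave as a molecule of dihydrogen. Counted from the reactant at its lowest located minimum: electronic energies, gas phase, geometries from B3LYP-D3(BJ)/def2-SVP throughout. This step's barrier is 45.4 kcal/mol at B3LYP-D3(BJ)/def2-SVP and 45.8 kcal/mol at B3LYP-D3(BJ)/def2-TZVP: it moves by +0.4 kcal/mol. Over 100 steps of the class, computed alike, that change has a median of +0.4 kcal/mol; its middle eight tenths run from +0.2 kcal/mol to +0.6 kcal/mol: this step lies inside that span. The rule to carry over to a next step of this class computed alike: barrier at B3LYP-D3(BJ)/def2-SVP plus the class's median gives the barrier at B3LYP-D3(BJ)/def2-TZVP, within 0.2 kcal/mol for eight of ten or more of the steps counted. If nothing is added, this step's barrier at B3LYP-D3(BJ)/def2-SVP is 0.4 kcal/mol off the one at B3LYP-D3(BJ)/def2-TZVP; the class's median added gives a sum of 45.8 kcal/mol, 0.0 kcal/mol away: within the allowance. This step is one of the 100 steps counted.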